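The forecaster could see the structures and the list of bonds that change. It could see the level and the medium. It could not see a single number of the calculation. I start from the same place, with the step as drawn: `[H]/N=[C:8](/C)[CH2:1][CH2:9][N:5](C)N>>[CH2:1]=[CH2:9].[H]/N=[C:8](/C)[N:5](C)N`.

What can I read off this? C8 carries a methyl group and a double bond to nitrogen. C8 is also joined to C1, C1 to C9, and C9 to N5. N5 carries a methyl group and an amino nitrogen. So a two-carbon bridge links C8 to N5. N5-C8 forms. C1-C8 and C9-N5 break. C9-C1 rises to a double bond, and those two carbons leave as ethylene. At the transition state the reacting atoms form a ring of four atoms.

Now the forecaster's reasoning. The forecaster reasoned that a four-center arrangement would lack good orbital alignment. It thought the lone pair on N5 could start to engage the imine carbon C8. It concluded that breaking two single bonds in that arrangement should still set the cost, and it guessed one figure for the barrier. The forecaster expected both breaking bonds to be stretched but unsevered at the saddle point. It reasoned that the developing double bond between C1 and C9 should make C1-C8 the longer of the two, and it guessed a length for each. The forecaster pictured the forming and breaking bonds at a balanced stage, and it judged the transition state to be central.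

I turn to the calculation, and I fix the convention for energies: barriers are counted from the minimum at the reactant end of the path; unless something else is named they are given in electronic energy, in the gas phase, at B3LYP-D3(BJ)/def2-SVP. The path has a single stage. For the balance of the step, the calculation has a reaction energy in electronic energy between the minima at the two ends of the path at B3LYP-D3(BJ)/def2-SVP in the gas phase that comes to 11.2 kcal/mol. How high is the climb? One cross-check yields a barrier in electronic energy above the minimum at the reactant end of the path at ωB97M-V/def2-TZVP//B3LYP-D3(BJ)/def2-SVP in the gas phase that comes to 76.2 kcal/mol. A second cross-check yields a barrier in electronic energy above the minimum at the reactant end of the path at M06-2X/def2-TZVP//B3LYP-D3(BJ)/def2-SVP in the gas phase that comes to 75.4 kcal/mol. The reference figure from the calculation is a barrier in electronic energy above the minimum at the reactant end of the path at B3LYP-D3(BJ)/def2-SVP in the gas phase that comes to 74.2 kcal/mol. The blind forecast of 50.0 kcal/mol for the barrier in electronic energy above the minimum at the reactant end of the path at B3LYP-D3(BJ)/def2-SVP in the gas phase was 24.2 kcal/mol too low.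

Next I go through the geometry, one bond at a time. The optimised path has C1-C8 at 1.52 Å at the reactant end of the path, then C1-C8 at 2.16 Å at the transition state. The forecast of 2.15 Å for C1-C8 was 0.01 Å too short, which counts as a hit.

Now the carbon-nitrogen bond that breaks. Here I find C9-N5 at 1.45 Å at the reactant end of the path, then C9-N5 at 1.77 Å at the transition state. The forecast of 2.05 Å for C9-N5 was 0.28 Å too long.

The new bond comes next, with N5-C8 at 1.61 Å, then N5-C8 at 1.40 Å at the product end of the path.

Lengths alone stop here, and I move to electronic structure. Charges are IAO charges and bond orders are Wiberg bond orders in the IAO basis. The saddle point has N5-C8 with a bond order of 0.76 at the transition state and C1-C8 with a bond order of 0.35. It also has C9-N5 with a bond order of 0.58 and C9-C1 with a bond order of 1.28.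

I check two atoms as well. I find a charge of -0.29 e on C1 at the reactant end of the path, then a charge of -0.49 e on C1 at the transition state. I also find a charge of -0.16 e on N5 at the reactant end of the path, then a charge of -0.01 e on N5 at the transition state.

How far has each bond come? N5-C8 has made 68% of its change in bond order. C1-C8 has made 65% of its change in bond order. C9-N5 has made 42% of its change in bond order. The three forming and breaking bonds have made 59% of their change in bond order on average. The saddle point also has a synchronicity of 0.86 at the transition state. The blind forecast that the transition state would be central holds: this is a central transition state.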